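`C1CC1[N+:7](=[CH2:5])[O-:4].CC[C:1](C)=[CH2:9]`

I begin with the ring of reacting atoms at the saddle point: C5, N7, O4, C9 and C1, a ring of five atoms. Here is the step as drawn: `C1CC1[N+:7](=[CH2:5])[O-:4].CC[C:1](C)=[CH2:9]>>CC[C@@:1]1(C)[CH2:5][N:7](C2CC2)[O:4][CH2:9]1`. In the left partner, C5 is a methylene end, doubly bonded to N7. N7 carries O4 and a cyclopropyl group. In the right partner, C1 carries a methyl and an ethyl group and is doubly bonded to C9, the other methylene end. Two bonds form: C5-C1 and O4-C9. C5-N7 drops to a single bond. C1-C9 drops to a single bond. The step drawn here, read from left to right, is a 1,3-dipolar cycloaddition of a nitrone to an alkene. The saddle point is endo, with methyl as the reference group.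

Now the levels. The saddle point and the minima on both sides were optimised at B3LYP-D3(BJ)/def2-SVP in the gas phase. Every other level here is a single point on those structures. How high is the barrier? How far does that number differ from level to level? And the reaction energy?

What follows is electronic energy at B3LYP-D3(BJ)/def2-SVP in the gas phase, with each barrier counted from the separated molecules, wherever nothing else is named. I start from the geometry's own level. The calculation gives a barrier of 12.4 kcal/mol in electronic energy above the separated molecules at B3LYP-D3(BJ)/def2-SVP in the gas phase. For the whole step I write down a reaction energy that comes to -27.0 kcal/mol in electronic energy between the separate, relaxed molecules of the two sides at B3LYP-D3(BJ)/def2-SVP in the gas phase.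

I keep the basis set of the geometry and change the functional. Here I get a barrier of 11.1 kcal/mol in electronic energy above the separated molecules at PBE0-D3(BJ)/def2-SVP//B3LYP-D3(BJ)/def2-SVP in the gas phase. The step as a whole shows a reaction energy that comes to -34.0 kcal/mol in electronic energy between the separate, relaxed molecules of the two sides at PBE0-D3(BJ)/def2-SVP//B3LYP-D3(BJ)/def2-SVP in the gas phase. Going from B3LYP-D3(BJ)/def2-SVP to PBE0-D3(BJ)/def2-SVP//B3LYP-D3(BJ)/def2-SVP, in electronic energy in the gas phase, lowers the barrier, counted from the separated molecules, by 1.3 kcal/mol.

I keep that basis set once again and take a third functional. Next comes a barrier of 14.2 kcal/mol in electronic energy above the separated molecules at ωB97X-D/def2-SVP//B3LYP-D3(BJ)/def2-SVP in the gas phase. Beside it stands a reaction energy that comes to -34.0 kcal/mol in electronic energy between the separate, relaxed molecules of the two sides at ωB97X-D/def2-SVP//B3LYP-D3(BJ)/def2-SVP in the gas phase. Going from B3LYP-D3(BJ)/def2-SVP to ωB97X-D/def2-SVP//B3LYP-D3(BJ)/def2-SVP, in electronic energy in the gas phase, raises the barrier, counted from the separated molecules, by 1.8 kcal/mol.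

Now I hold that functional and change the basis set. What does the saddle point cost now? The computed answer is a barrier of 18.8 kcal/mol in electronic energy above the separated molecules at ωB97X-D/def2-TZVP//B3LYP-D3(BJ)/def2-SVP in the gas phase. The two sides of the step are separated by a reaction energy that comes to -28.1 kcal/mol in electronic energy between the separate, relaxed molecules of the two sides at ωB97X-D/def2-TZVP//B3LYP-D3(BJ)/def2-SVP in the gas phase. Going from B3LYP-D3(BJ)/def2-SVP to ωB97X-D/def2-TZVP//B3LYP-D3(BJ)/def2-SVP, in electronic energy in the gas phase, raises the barrier, counted from the separated molecules, by 6.4 kcal/mol.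

Two levels remain, and each has a functional and a basis set of its own. I take M06-2X/6-311+G(d,p) next. Its single point yields a barrier of 16.6 kcal/mol in electronic energy above the separated molecules at M06-2X/6-311+G(d,p)//B3LYP-D3(BJ)/def2-SVP in the gas phase. For the step I note a reaction energy that comes to -31.5 kcal/mol in electronic energy between the separate, relaxed molecules of the two sides at M06-2X/6-311+G(d,p)//B3LYP-D3(BJ)/def2-SVP in the gas phase. Going from B3LYP-D3(BJ)/def2-SVP to M06-2X/6-311+G(d,p)//B3LYP-D3(BJ)/def2-SVP, in electronic energy in the gas phase, raises the barrier, counted from the separated molecules, by 4.2 kcal/mol.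

I close with B3LYP/6-31G(d). The saddle point now comes out with a barrier of 20.6 kcal/mol in electronic energy above the separated molecules at B3LYP/6-31G(d)//B3LYP-D3(BJ)/def2-SVP in the gas phase. The step carries a reaction energy that comes to -21.6 kcal/mol in electronic energy between the separate, relaxed molecules of the two sides at B3LYP/6-31G(d)//B3LYP-D3(BJ)/def2-SVP in the gas phase. Going from B3LYP-D3(BJ)/def2-SVP to B3LYP/6-31G(d)//B3LYP-D3(BJ)/def2-SVP, in electronic energy in the gas phase, raises the barrier, counted from the separated molecules, by 8.2 kcal/mol.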